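Study notes, one step, read from the structures. At the reactant end every bond stands as drawn in `C[C:9]1=[C:6](c2cccc(F)c2)[CH2:8]O[CH2:1]1`. Walking round the ring: C1 is joined to the ring oxygen, the oxygen to C8, C8 to C6, C6 to C9, and C9 back to C1. That is five ring atoms. C6 and C9 share the double bond of the ring. C9 carries a methyl group, and C6 carries a phenyl ring with a fluorine in the meta position. C8 and C1 are the two methylene carbons next to the oxygen, and the hydrogens to watch are H8 on C8 and H1 on C1.

The whole step as drawn: `C[C:9]1=[C:6](c2cccc(F)c2)[CH2:8]O[CH2:1]1>>C[c:9]1[c:6](-c2cccc(F)c2)[cH:8]o[cH:1]1.[H][H]`. As drawn, from left to right, this step is a loss of dihydrogen from a five-membered ring (a 1,4-elimination across the ring).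

Reading the two sides against each other, H8-C8 breaks, C1-H1 breaks and H8-H1 forms. Inside the ring, C8-C6 rises to a double bond, C9-C1 rises to a double bond, and C6-C9 drops to a single bond. On the right-hand side C8 and C1 each keep one hydrogen, and the methyl group and the fluorinated phenyl ring stay on their carbons. What I want from the path is a place and an order: where the transition state stands, and how the two bonds to hydrogen move relative to each other.

Conventions for everything below. Barriers are counted from the minimum at the reactant end of the path; unless something else is named they are given in electronic energy, in the gas phase, at B3LYP-D3(BJ)/def2-SVP. Also, bond orders are Wiberg bond orders in the IAO basis.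

Now the atoms H8 and H1 and the carbons C8 and C1, as the calculation has them on the climb: 28% of the way along the stretch of the path in which the bonds change the electronic energy at B3LYP-D3(BJ)/def2-SVP in the gas phase lies 48.3 kcal/mol above the minimum at the reactant end of the path; H8-H1 measures 1.21 Å (bond order 0.26), H8-C8 measures 1.40 Å (0.62), C1-H1 measures 1.42 Å (0.61).

Where does the transition state lie? The transition state lies at 37% of the stretch of the path in which the bonds change. At that saddle point the calculation finds a barrier of 51.1 kcal/mol in electronic energy above the minimum at the reactant end of the path at B3LYP-D3(BJ)/def2-SVP in the gas phase. Beside it stands a barrier of 54.1 kcal/mol in electronic energy above the minimum at the reactant end of the path at ωB97M-V/def2-TZVP//B3LYP-D3(BJ)/def2-SVP in the gas phase.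

How far have the three forming and breaking bonds come at the transition state? At the transition state the three forming and breaking bonds stand, on average, at 48% of their change in bond order; under 40% counts as early and over 60% as late, so it is central; the per cent of the stretch measures something else, the place on the way.

Do C1-H1 and H8-C8 change together or one after the other? Along the path C1-H1 and H8-C8 change together. And at the transition state itself? At the transition state, C1-H1 and H8-C8 are about equally far along.

Back to H8-H1 and to the carbons C8 and C1, on the computed path: 97% of the way along the stretch of the path in which the bonds change the electronic energy at B3LYP-D3(BJ)/def2-SVP in the gas phase lies 25.1 kcal/mol above the minimum at the reactant end of the path; H8-H1 measures 0.77 Å (bond order 0.93), H8-C8 measures 2.10 Å (0.05), C1-H1 measures 2.12 Å (0.05).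

The point at 97% of that stretch is not the path's end: its energy stands 11.9 kcal/mol above the minimum at the product end of the path. The calculation gives a reaction energy of 13.2 kcal/mol in electronic energy between the minima at the two ends of the path at B3LYP-D3(BJ)/def2-SVP in the gas phase.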